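`CCC(=O)c1cc(C)[n:3][c:4]([N:9]=[N+:7]=[N-:6])c1`

Start with the ring. N3 is the nitrogen of a six-membered ring, and its two ring neighbours differ. C4 carries the azide chain through N9, with N7 in the middle and N6 at the free end. The other neighbour carries a methyl group. Para to N3 sits a ketone group with an ethyl arm.

What happens to these atoms? The reaction as drawn is `CCC(=O)c1cc(C)[n:3][c:4]([N:9]=[N+:7]=[N-:6])c1>>CCC(=O)c1cc(C)[n:3]2[c:4](c1)[n:9][n:7][n:6]2`. The step drawn here, read from left to right, is an azide-tetrazole ring closure. The new bond N3-N6 forms between the ring nitrogen and the free end of the chain, and no bond is drawn as breaking. The product holds a five-membered ring fused to the six-membered one.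

How high should the climb be? The forecaster reasoned that the ketone group would pull electron density from N3 and make it a poorer donor toward N6. That should raise the barrier somewhat. It expected the methyl group to offset this slightly. The forecaster judged that closure would need a rotation and bending of the azide chain, and it expected a fairly tight cyclic transition state.

Where should the step end? The forecaster reasoned that the new ring would bring stabilisation while the free lone pair on N3 and the linear azide would be given up. It judged the balance to be close in the gas phase, and it expected the ketone group to tilt that balance toward the open azide. That should leave the step nearly thermoneutral and slightly downhill.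

What does the calculation say of the climb? Unless the sentence names something else, read every energy as electronic energy at ωB97M-V/def2-TZVP on geometries from B3LYP-D3(BJ)/def2-SVP in the gas phase and every barrier as measured from the minimum at the reactant end of the path. The closure has a 19.5 kcal/mol barrier at ωB97M-V/def2-TZVP//B3LYP-D3(BJ)/def2-SVP in the gas phase, in electronic energy, above the minimum at the reactant end of the path. The blind forecast of 23.0 kcal/mol for the barrier in electronic energy above the minimum at the reactant end of the path at ωB97M-V/def2-TZVP//B3LYP-D3(BJ)/def2-SVP in the gas phase proved 3.5 kcal/mol too high.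

Which kind of energy is meant, though? With zero-point energy the step shows a 19.1 kcal/mol barrier at ωB97M-V/def2-TZVP//B3LYP-D3(BJ)/def2-SVP in the gas phase, in electronic energy with zero-point energy, above the minimum at the reactant end of the path. Enthalpy brings an 18.4 kcal/mol barrier at ωB97M-V/def2-TZVP//B3LYP-D3(BJ)/def2-SVP in the gas phase, in enthalpy, above the minimum at the reactant end of the path. The free energy of activation is the difference in Gibbs free energy between the saddle point and the reactant minimum, the quantity that enters a rate constant. The harmonic treatment gives a 20.3 kcal/mol barrier at ωB97M-V/def2-TZVP//B3LYP-D3(BJ)/def2-SVP in the gas phase, in free energy (harmonic, 1 atm), above the minimum at the reactant end of the path. Its counterpart for the molar standard state is a 20.3 kcal/mol barrier at ωB97M-V/def2-TZVP//B3LYP-D3(BJ)/def2-SVP in the gas phase, in free energy (harmonic, 1 M), above the minimum at the reactant end of the path. The low-mode treatment yields a 19.9 kcal/mol barrier at ωB97M-V/def2-TZVP//B3LYP-D3(BJ)/def2-SVP in the gas phase, in free energy (low modes after Grimme, 1 atm), above the minimum at the reactant end of the path, and its molar form yields a 19.9 kcal/mol barrier at ωB97M-V/def2-TZVP//B3LYP-D3(BJ)/def2-SVP in the gas phase, in free energy (low modes after Grimme, 1 M), above the minimum at the reactant end of the path.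

How much rests on the method? One set of structures, the saddle point and the minima on both sides as optimised at B3LYP-D3(BJ)/def2-SVP, gives a barrier in electronic energy above the minimum at the reactant end of the path in the gas phase of 19.7 kcal/mol at B3LYP-D3(BJ)/def2-SVP, 22.9 kcal/mol at M06-2X/def2-TZVP, 21.1 kcal/mol at ωB97X-D/def2-SVP, 21.2 kcal/mol at ωB97X-D/def2-TZVP and 19.5 kcal/mol at ωB97M-V/def2-TZVP. Taking the shifts one at a time, set against B3LYP-D3(BJ)/def2-SVP, ωB97X-D/def2-SVP//B3LYP-D3(BJ)/def2-SVP raises the barrier, counted from the minimum at the reactant end of the path, by 1.4 kcal/mol; both barriers are in electronic energy in the gas phase. Next, set against B3LYP-D3(BJ)/def2-SVP, ωB97X-D/def2-TZVP//B3LYP-D3(BJ)/def2-SVP raises the barrier, counted from the minimum at the reactant end of the path, by 1.5 kcal/mol; both barriers are in electronic energy in the gas phase. Finally, set against B3LYP-D3(BJ)/def2-SVP, M06-2X/def2-TZVP//B3LYP-D3(BJ)/def2-SVP raises the barrier, counted from the minimum at the reactant end of the path, by 3.2 kcal/mol; both barriers are in electronic energy in the gas phase.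

Where does the step lead? The ring closes with a -1.6 kcal/mol reaction energy at B3LYP-D3(BJ)/def2-SVP in the gas phase, in electronic energy, between the minima at the two ends of the path. The closure also carries a -6.7 kcal/mol reaction energy at ωB97M-V/def2-TZVP//B3LYP-D3(BJ)/def2-SVP in the gas phase, in electronic energy, between the minima at the two ends of the path. The blind forecast of -2.0 kcal/mol for the reaction energy in electronic energy between the minima at the two ends of the path at ωB97M-V/def2-TZVP//B3LYP-D3(BJ)/def2-SVP in the gas phase proved 4.7 kcal/mol too high.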